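`CO[C@H:2]1[CH:6]=[C:9](C=O)[C:8]1=O>>CO/[CH:2]=[CH:6]\[C:9](C=O)=[C:8]=O`

`CO[C@@H:2]1[CH:6]=[C:9](Cc2ccccc2)[C:8]1=O>>CO/[CH:2]=[CH:6]\[C:9](Cc1ccccc1)=[C:8]=O`

Taken from left to right as drawn, the one reaction is an electrocyclic ring opening of a cyclobutenone to a vinylketene and so is the other.

The single change between the two structures is the group on C9: a formyl group in the formyl member, a benzyl group in the benzyl member. On the left-hand side of each reaction stands a four-membered ring, a cyclobutenone carrying a methoxy group on its saturated ring carbon. That ring consists of C2, C6, C9 and C8; C2 bears the methoxy group, C8 the ring carbonyl oxygen, and C6 and C9 share the ring double bond. On the right-hand side stands an open chain, a vinylketene, with the methoxy group at its C2 end and the ketene unit at C9 and C8. In both members C8-C2 breaks, and the ring is gone. C9-C6 drops to a single bond. C6-C2 rises to a double bond, and C8-C9 rises to a double bond, which gives C8 two double bonds, one to C9 and one to its oxygen. The changed group stands on C9 on both sides, directly on an atom whose bonds change. In the formyl member its carbonyl carbon is the atom attached to C9. In the benzyl member a methylene carbon is attached to C9, and the phenyl ring stands on that methylene carbon.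

Either member's reaction energy is a difference between the reactant and the product, each at its lowest located minimum: right-hand side less left-hand side; what is compared throughout is the electronic reaction energy at B3LYP-D3(BJ)/def2-SVP; two reaction energies within 1.0 kcal/mol of each other are too close to call; otherwise the more negative one is named as the lower; reactants and products keep their gas-phase structures, and the solvent model is applied to these in a single-point calculation. In the gas phase, -19.8 kcal/mol is computed as the reaction energy of the formyl member, -5.3 kcal/mol as that of the benzyl member; the formyl member's reaction energy is the lower of the two, by 14.5 kcal/mol. The reaction energies in a conductor-like polarizable continuum model of acetonitrile are -18.6 kcal/mol (the formyl member) and -4.4 kcal/mol (the benzyl member); the difference comes to 14.2 kcal/mol, and the lower value belongs to the formyl member. The difference, the benzyl member's reaction energy less the formyl member's, is itself a reaction energy: that of a formal exchange, the benzyl member's reaction run forwards and the formyl member's run backwards. Putting the conductor-like model of acetonitrile in place of the gas phase shifts the formyl member's reaction energy by +1.2 kcal/mol and the benzyl member's by +0.9 kcal/mol; the difference between the two changes by 0.3 kcal/mol, from +14.5 kcal/mol to +14.2 kcal/mol. Within the class (275 counted pairs from 256 reactions), a reaction energy shifts by 1.8 kcal/mol in the median, a difference by 0.5 kcal/mol (sizes only); eight in ten differences change by 1.0 kcal/mol at most; of 198 pairs with a lower member in the gas phase, that member is still the lower in the conductor-like model of acetonitrile in 184, the other one in none, and the call is too close in 14; this pair was itself counted. Given a further pair from this class, the difference in the gas phase is kept as the estimate in the conductor-like model of acetonitrile, with 1.0 kcal/mol either way covering eight cases out of ten; the lower member stays the lower in 184 of 198 pairs that can be ranked; one reaction energy alone shifts by 1.8 kcal/mol in the median, at least double the 0.5 kcal/mol of a difference; the counts compare one setting with the other and give no verdict on the continuum model. The rule, applied to this pair, misses by 0.3 kcal/mol, within the 1.0 kcal/mol allowed; the ranking is the same both times: the formyl member lies lower in the gas phase and in the conductor-like model of acetonitrile.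

How often such an estimate holds was counted on some computed cases of the class; for further cases it may hold less often.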